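Student: Starting from `C[c:3]1o[n:9][c:8](O)[c:1]1C>>C[C:3]12O[N:9]1[C:8](O)=[C:1]2C`, which bonds have to be made and broken, with C3-N9 as the new one, and what margin do I keep on the barrier of a step like this?

Tutor: This step is classed by the bonds that change in it: a carbon-nitrogen bond forms, an aromatic carbon-carbon bond becomes a double bond, an aromatic carbon-carbon bond becomes a single bond, an aromatic carbon-nitrogen bond becomes a single bond, an aromatic carbon-oxygen bond becomes a single bond and an aromatic nitrogen-oxygen bond becomes a single bond; the other members are steps that start from one molecule, taken from two public data sets and computed anew, that share this pattern. The sorting looks at the changing bonds and at which of them share an atom, at nothing beyond in the molecule; the members hold up to 10 non-hydrogen atoms.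

The reactant is an isoxazole, a five-membered aromatic ring that runs from C3 through the ring oxygen to N9, on to C8 and C1, and back to C3. C3 carries a methyl group and the ring oxygen. C1 carries the second methyl group, C8 carries a hydroxyl group, and N9 bears no substituent. The one bond to be made is C3-N9, across the ring, between the two atoms that flank the ring oxygen. No bond breaks as drawn; the ring bonds among the labelled atoms change their order. C3-C1 drops to a single bond. C8-N9 drops to a single bond. C8-C1 rises to a double bond. The product has two rings fused along the new C3-N9 bond: a three-membered ring of C3, the oxygen and N9, and a four-membered ring of C3, N9, C8 and C1. C3 now bears four single bonds, to its methyl group, the oxygen, N9 and C1, and N9 bears three.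

In this class one molecule passes through the saddle point; level, geometries and harmonic frequencies: B3LYP-D3(BJ)/def2-SVP, gas phase; both barriers count from the minimum at the reactant end of the path. At absolute zero the vibrations still hold energy, the zero-point energy; its change up to the saddle point corrects the electronic barrier. A correction of -3.2 kcal/mol leads from this step's barrier of 93.4 kcal/mol in electronic energy to 90.2 kcal/mol with zero-point energy. 32 steps counted for the class: a median correction of -3.2 kcal/mol, four in five between -3.6 kcal/mol and -2.5 kcal/mol; this step's correction lies inside that range. With 3.2 kcal/mol taken off, the electronic barrier met the barrier with zero-point energy within 0.7 kcal/mol in at least four of five counted steps; the same serves for a further step of the class. 93.4 kcal/mol less 3.2 kcal/mol leaves 90.2 kcal/mol; computed: 90.2 kcal/mol; the gap, 0.0 kcal/mol, lies inside the margin.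

How often such an estimate holds was counted on some computed cases of the class; for further cases it may hold less often.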